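`O=[C:2]=[CH2:1].O=[C:3]=[CH:9]Cl`

Four bonds are at stake, C1-C3, C2-C9, C1-C2 and C9-C3, and the labelled drawing places them: `O=[C:2]=[CH2:1].O=[C:3]=[CH:9]Cl>>O=[C:2]1[CH2:1][C:3](=O)[C@@H:9]1Cl`. The step drawn here, read from left to right, is a [2+2] cycloaddition of two ketenes to a cyclobutane-1,3-dione.

The left-hand molecule is ketene itself, `O=[C:2]=[CH2:1]`. Its central carbon C2 has a double bond to oxygen and a double bond to C1, and C1 is a methylene end with two hydrogens. The right-hand molecule is chloroketene, `O=[C:3]=[CH:9]Cl`. Its central carbon C3 has a double bond to oxygen and a double bond to C9, and C9 carries one hydrogen and one chlorine. That chlorine is the one substituent in the step: every other atom on the four reacting carbons is a hydrogen or a carbonyl oxygen.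

Each molecule brings one carbon-carbon double bond, and in each pairing the end of one molecule meets the central carbon of the other. The methylene end C1 is joined to the central carbon C3, so C1-C3 forms. The chlorine-bearing end C9 is joined to the central carbon C2, so C2-C9 forms. No bond on the drawing breaks. C1-C2 drops to a single bond, and C9-C3 drops to a single bond. Both carbon-oxygen double bonds stay as drawn.

The product, `O=C1CC(=O)C1Cl`, holds a new four-membered ring of carbon atoms, with its two ketone groups facing each other across the ring, a methylene between them on one side and a carbon bearing chlorine and hydrogen on the other.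

On geometries from B3LYP-D3(BJ)/def2-SVP throughout: electronic energies in the gas phase, with barriers from the separated molecules. The barrier of this step: 10.2 kcal/mol at B3LYP-D3(BJ)/def2-SVP; 14.3 kcal/mol at ωB97M-V/def2-TZVP; the move, +4.1 kcal/mol. The 99 steps of its class computed alike show +4.6 kcal/mol in the median for that change, eight of ten between +3.6 kcal/mol and +5.9 kcal/mol: this step lies inside that span. The barrier at B3LYP-D3(BJ)/def2-SVP with the class's median added came within 1.3 kcal/mol of the barrier at ωB97M-V/def2-TZVP in eight of ten or more of these steps: allow for as much on a next step of the class. Tried on this step: 14.8 kcal/mol expected, 14.3 kcal/mol found at ωB97M-V/def2-TZVP: off by 0.5 kcal/mol, inside the allowance.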